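`Fc1ccc(/[CH:1]=[CH:9]/[CH2:7][B:6](Cl)Cl)cc1>>Fc1ccc([C@@H:1]([CH:9]=[CH2:7])[B:6](Cl)Cl)cc1`

`C[Si](C)(C)/[CH:1]=[CH:9]/[CH2:7][B:6](Cl)Cl>>C[Si](C)(C)[C@H:1]([CH:9]=[CH2:7])[B:6](Cl)Cl`

The two reactions drawn here belong to one class: read from left to right, each is a 1,3-borotropic shift of an allylboron compound.

Both reactions share one skeleton: a chain of three carbon atoms, C1, C9 and C7, with a double bond drawn between C1 and C9. C7 is a methylene carbon bonded to the boron atom B6, which carries two chlorine atoms. In both, B6 passes from one end of the chain to the other: the B6-C7 bond breaks, and a new bond B6-C1 forms in the same step. Within the chain, C9-C1 drops to a single bond and C7-C9 rises to a double bond. No atom enters or leaves, and each product is an isomer of its reactant.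

The one group that differs stands directly on C1, an atom that gains a bond. In the 4-fluorophenyl member, C1 bears a benzene ring through one ring carbon, with a fluorine atom on the ring carbon opposite that point of attachment. In the trimethylsilyl member, C1 bears a silicon atom carrying three methyl groups. In each product, C1 holds four different substituents, namely that group, one hydrogen, B6 and C9, and is drawn as a stereocentre. C9 and C7 form a vinyl group with a terminal methylene, and each product is itself an allylboron compound.

Each structure is optimised at B3LYP-D3(BJ)/def2-SVP, and the harmonic frequencies are computed on it at the same level; which barrier is the lower is said only for gaps over 1.0 kcal/mol; all barriers here come from one level, B3LYP-D3(BJ)/def2-SVP, in the gas phase; either member's barrier starts from the reactant at its lowest located minimum; a free energy here means 298.15 K and an ideal gas at 1 atm for every molecule.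

The barriers in electronic energy are 26.1 kcal/mol for the 4-fluorophenyl member and 21.2 kcal/mol for the trimethylsilyl member: the two lie 4.9 kcal/mol apart, and the trimethylsilyl member has the lower barrier.

The 4-fluorophenyl member comes to a barrier of 28.0 kcal/mol in free energy, the trimethylsilyl member to one of 23.8 kcal/mol; the trimethylsilyl member's is the lower by 4.2 kcal/mol.

Going from electronic energy to free energy, the barrier of the 4-fluorophenyl member moves by +1.9 kcal/mol, that of the trimethylsilyl member by +2.6 kcal/mol; the gap between the two, counted as the trimethylsilyl member's barrier less the 4-fluorophenyl member's, changes from -4.9 kcal/mol to -4.2 kcal/mol, by 0.7 kcal/mol.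

Across 90 counted pairs of 91 reactions in this class, a single barrier moves by a median of 2.5 kcal/mol, the gap of a pair by a median of 0.6 kcal/mol, signs left aside; eight of ten gaps keep within 1.0 kcal/mol; 56 of the pairs have a gap that is called in electronic energy: in free energy the order is kept in 52 of these, turned round in none and too close to call in 4; the count holds this pair too.

As for a further pair of this class, the gap in free energy is estimated as the gap in electronic energy, plus or minus 1.0 kcal/mol in eight cases of ten; a barrier by itself moves by 2.5 kcal/mol in the median, at least twice as far as a gap (0.6 kcal/mol); these numbers are on the change of the kind of energy alone, not on how true the harmonic treatment is.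

This pair's gap moves by 0.7 kcal/mol, within the 1.0 kcal/mol that eight of ten keep; and the order stands: the lower barrier is the trimethylsilyl member's in electronic energy and in free energy.

How often such an estimate holds was counted on some computed cases of the class; for further cases it may hold less often.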